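How far along the road to the product does the saddle point of this step stand, and what does reaching it cost? We put the drawing on the board: `C[Si](C)(C)[C:7]#[CH:9].C[S:2][OH:1]>>C[Si](C)(C)/[CH:7]=[CH:9]/[S@@:2](C)=[O:1]`. The step drawn here, read from left to right, is a syn addition of a sulfenic acid to an alkyne over five centres, giving the vinyl sulfoxide. Partner A is `[CH:9]#[C:7][Si](C)(C)C`, which bears C7 and C9, and partner B is `C[S:2][OH:1]`, which bears O1, S2 and H1.

Let us read the labels slowly. C7 carries the trimethylsilyl group, and C9 is the terminal carbon with its own hydrogen; the link between them is drawn triple on the left and double on the right. S2 bears a methyl group and O1, and H1 is bonded to O1. On the right, the former H1 stands on C7, and S2 stands on C9 with its oxygen still attached, the O1-S2 bond now drawn double where it was single. Two bonds form, C7-H1 and C9-S2, and one breaks, O1-H1. That gives us three questions for the board. How long are these three bonds at the saddle point? How far has each one come? Which partner gives electrons on the way?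

We take the lengths to begin with. The optimised structure has C7-H1 at 1.43 Å and C9-S2 at 2.28 Å and O1-H1 at 1.18 Å at the transition state. Our yardsticks at the ends of the path are O1-H1 at 0.98 Å at the reactant end of the path, C7-H1 at 1.10 Å at the product end of the path and C9-S2 at 1.82 Å.

For the next question we fix our terms: the charges are IAO charges and the bond orders are of Wiberg's kind, in the IAO basis, at B3LYP-D3(BJ)/def2-SVP. Now, how far has each bond come? C7-H1 has covered 40% of the way to its product bond order at the transition state, C9-S2 has covered 52% of the way to its product bond order, and O1-H1 has covered 41% of the way to its product bond order.

H1 passes from O1 to C7, which ties two of the three bonds to one atom. How do those two move relative to each other? Along the path O1-H1 and C7-H1 change together, and O1-H1 and C7-H1 are about equally far along at the transition state. And the path as a whole? Along the path the bonds change in one stage. Where between the two ends does the saddle point lie? The three forming and breaking bonds have made 44% of their change in bond order on average at the transition state, and this is a central transition state.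

Next, the electrons. Partner B has given up 0.19 e of charge at the transition state, and partner A has taken up 0.19 e of charge at the transition state. We look at sulfur and at the carbon receiving the hydrogen. Beside S2 with a charge of 0.33 e at the reactant end of the path we find S2 with a charge of 0.66 e at the transition state. Beside C7 with a charge of -0.33 e at the reactant end of the path we find C7 with a charge of -0.46 e at the transition state.

That leaves the cost. Here the level is ωB97M-V/def2-TZVP//B3LYP-D3(BJ)/def2-SVP in the gas phase, energies are told in electronic energy and a barrier is measured from the separated molecules, save where something else is named. The calculation gives a 12.1 kcal/mol barrier above the separated molecules, in electronic energy at ωB97M-V/def2-TZVP//B3LYP-D3(BJ)/def2-SVP in the gas phase. Where does the step end? The computed answer is a -23.9 kcal/mol reaction energy between the separate, relaxed molecules of the two sides, in electronic energy at ωB97M-V/def2-TZVP//B3LYP-D3(BJ)/def2-SVP in the gas phase.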